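What has to happen at the atoms when this bicyclic ketone gives off carbon monoxide, `COC[C:8]1=[CH:4][C@@H:9]2CC[C@H:6]1[C:7]2=[O:5]>>COC[C:8]1=[CH:6]CC[CH:9]=[CH:4]1.[C-:7]#[O+:5]`, and how high is the barrier?

Two bonds have to break, C9-C7 and C6-C7, and no new bond forms anywhere. Those two bonds are what ties C7 to the rest of the skeleton. Take the left side of the arrow and read it atom by atom. C7 is the carbonyl carbon, it carries O5, and it forms a one-atom bridge between C9 and C6. C9 and C6 are the two bridgeheads. Two further bridges run between them: one of two methylene carbons, and one made of C4 and C8, which share the ring's double bond. The methoxymethyl group stands on C8, and none of its bonds are among those that change.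

Now take C7 away and see what each atom is left with. C9 has lost a bond, and C9-C4 rises to a double bond. C6 has lost a bond as well, and C8-C6 rises to a double bond. C4 and C8 now each carry one double bond elsewhere, so C4-C8 drops to a single bond. The atoms C9, C4, C8 and C6 and the two methylene carbons remain as a six-membered ring, and this is the ring of the product, a cyclohexadiene with the methoxymethyl group still on C8. The departing fragment is C7 with O5: C7-O5 rises to a triple bond, and carbon monoxide leaves as a molecule of its own. Two breaks and four changes of bond order make up this one step, and the height of its barrier is the question left.

No structure was relaxed in a solvent: each number there rests on single points at the gas-phase geometries and is set against the gas phase; energies are electronic, at B3LYP-D3(BJ)/def2-SVP, the barrier counted from the minimum at the reactant end of the path; 0.5 kcal/mol or less counts as about the same. The calculation finds a barrier of 32.3 kcal/mol in the gas phase. The conductor-like model raises the barrier by 2.2 kcal/mol in acetonitrile and raises it by 1.2 kcal/mol in toluene. SMD raises the barrier by 3.4 kcal/mol in acetonitrile and raises it by 2.5 kcal/mol in toluene. The two continuum models part most for toluene: SMD gives a barrier 1.3 kcal/mol higher than the conductor-like model. Charges are IAO charges. The labelled atoms as drawn are the carbonyl carbon C7 with its oxygen O5, the bridgeheads C9 and C6, and the ring's double-bond carbons C4 and C8; at them C9-C7 and C6-C7 break, C9-C4 and C8-C6 rise to double bonds, C4-C8 drops to a single bond and C7-O5 rises to a triple bond. The labelled atoms bear 0.41 e less charge, whatever its sign, at the transition state than at the reactant end of the path. In every 100 steps computed alike whose labelled atoms bear over 0.10 e less charge, signs aside, at the transition state, acetonitrile in the conductor-like model lowers the barrier in 31, raises it in 33 and leaves it about the same in 36: this step belongs to the 33 with the higher barrier; in SMD acetonitrile raises this step's barrier.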